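Student: How high does the barrier come out when the methoxy oxygen of methyl acrylate moves from the acyl carbon to the end of the vinyl group, and what does the saddle point look like?

Let us begin with what the forecaster could see. It had the two structures, `C[O:7][C:5](=[O:8])[CH:1]=[CH2:4]` going to `C[O:7][CH2:4][CH:1]=[C:5]=[O:8]`, the list of bonds that change, and the method that was to be used. It had no energy, no distance and no bond order from the calculation. Anyone can read the same things off the drawing. O7 carries a methyl group and is attached to C5. C5 also carries the double bond to O8 and is joined to C1, which in turn is doubly bonded to C4. In the product O7 stands on C4. This means that C4-O7 forms and O7-C5 breaks. C4-C1 drops to a single bond, and C1-C5 rises to a double bond. The four atoms C4, C1, C5 and O7 make up the ring at the saddle point, and O8 stays outside it.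

Now the reasoning that went from there. The forecaster reasoned that a single atom sliding across a three-carbon unit in a four-membered cycle should pay an orbital penalty. It thought that the small ring would add a further cost. The forecaster argued that the ester is a stabilised, conjugated starting point, and that the cumulated double bonds of the product should be the poorer arrangement. It expected the step to cost energy overall, and it concluded that all these contributions would pile up into a very high barrier. The forecaster inferred that a step so costly should have a late transition state. It pictured both partial bonds to O7 as stretched to nearly equal lengths, and it guessed that the forming one would be the slightly shorter of the two.

Start with the geometry. The optimised saddle point has a single imaginary frequency of 676i cm-1, and in it O7 is found with a C4-O7 distance of 1.84 Å at the transition state. On that distance, the forecast of 1.92 Å for C4-O7 is 0.08 Å longer than the calculated value and counts as a hit. For scale, the finished bond shows a C4-O7 distance of 1.41 Å at the product end of the path.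

The other bond of O7 starts from an O7-C5 distance of 1.35 Å at the reactant end of the path. At the top of the path the calculation finds an O7-C5 distance of 1.66 Å at the transition state. The forecast of 1.96 Å for O7-C5 is 0.30 Å longer than the calculated value. The guess that the forming bond would be the shorter of the two does not hold: C4-O7 is the longer one.

Next comes the question of how far the bonding has changed at that point. One convention is needed here: bond orders are Wiberg bond orders in the IAO basis and charges are IAO charges, at B3LYP-D3(BJ)/def2-SVP. The two bonds of O7 appear as C4-O7 with a bond order of 0.53 at the transition state and O7-C5 with a bond order of 0.61. The carbon chain has C4-C1 with a bond order of 1.31 and C1-C5 with a bond order of 1.35. Expressed as progress, C4-O7 has covered 54% of the way to its product bond order, and O7-C5 has covered 44% of the way to its product bond order. For the pair, the two forming and breaking bonds have made 49% of their change in bond order on average. As to where the saddle point lies along the path, the blind forecast that the transition state would be late does not hold: the transition state is central.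

What is left is your first question, the height. A word on the energies beforehand: what follows is electronic energy at ωB97M-V/def2-TZVP on geometries from B3LYP-D3(BJ)/def2-SVP in the gas phase wherever nothing else is named, with each barrier counted from the minimum at the reactant end of the path. The two ends of the path are separated by a reaction energy in electronic energy between the minima at the two ends of the path at ωB97M-V/def2-TZVP//B3LYP-D3(BJ)/def2-SVP in the gas phase that comes to 24.2 kcal/mol. Two other functionals were applied to the same geometries. One yields a barrier in electronic energy above the minimum at the reactant end of the path at B3LYP-D3(BJ)/def2-SVP in the gas phase that comes to 65.0 kcal/mol. The other yields a barrier in electronic energy above the minimum at the reactant end of the path at M06-2X/def2-TZVP//B3LYP-D3(BJ)/def2-SVP in the gas phase that comes to 69.8 kcal/mol. The reference method of this answer arrives at a barrier in electronic energy above the minimum at the reactant end of the path at ωB97M-V/def2-TZVP//B3LYP-D3(BJ)/def2-SVP in the gas phase that comes to 66.8 kcal/mol. Set against that number, the blind forecast of 78.0 kcal/mol for the barrier in electronic energy above the minimum at the reactant end of the path at ωB97M-V/def2-TZVP//B3LYP-D3(BJ)/def2-SVP in the gas phase lies 11.2 kcal/mol over the calculated value.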